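`C=[C:8](C)[O:1]/[C:4](C)=[CH:2]/N`

The oxygen O1 bridges two alkene carbons: C8, which carries a methyl group and a terminal methylene, and C4, which carries a methyl group and a double bond to C2, a carbon with one hydrogen and a free amino group. The step as drawn is `C=[C:8](C)[O:1]/[C:4](C)=[CH:2]/N>>C=[C:8](C)[C@H:2](N)[C:4](C)=[O:1]`. The steps of one class all share one pattern of changing bonds between the same elements; in this step a carbon-carbon bond forms, a carbon-oxygen bond breaks, a carbon-oxygen single bond becomes a double bond and a carbon-carbon double bond becomes a single bond; the members are steps that start from one molecule, taken from a public data set and computed anew. The sorting looks at the changing bonds and at which of them share an atom, at nothing beyond in the molecule; the members hold up to 10 non-hydrogen atoms. The reactant is one open-chain molecule with an ether oxygen at its centre, and the amino nitrogen is its second heteroatom. C8, with its methyl and methylene groups, is the carbon that changes partners: it leaves O1 and attaches to C2. C8-O1 breaks and C8-C2 forms. In the same step, C4-O1 rises to a double bond and C4-C2 drops to a single bond. At the saddle point, the reacting atoms C8, O1, C4 and C2 form a ring of four atoms. The product is an open-chain ketone with O1 as its carbonyl oxygen on C4. C2 is now a saturated stereocentre, drawn as one configuration, and bears its hydrogen, the amino group, the carbonyl carbon C4 and the alkene carbon C8. On geometries from B3LYP-D3(BJ)/def2-SVP throughout: electronic energies in the gas phase, with barriers from the minimum at the reactant end of the path. At B3LYP/def2-SVP this step's barrier is 69.0 kcal/mol, at B3LYP-D3(BJ)/def2-SVP 68.3 kcal/mol: a move by -0.7 kcal/mol. For that change the class's median is -0.6 kcal/mol over 82 steps computed alike; eight of ten lie between -1.8 kcal/mol and -0.1 kcal/mol; this step lies inside that span. Here the allowance outweighs the class's median move, -0.6 kcal/mol; for a next step of this class computed alike, add the class's median to its barrier at B3LYP/def2-SVP and allow 1.2 kcal/mol either way for the barrier at B3LYP-D3(BJ)/def2-SVP: in the class itself that held for eight of ten or more of the steps. If nothing is added, this step's barrier at B3LYP/def2-SVP is 0.7 kcal/mol off the one at B3LYP-D3(BJ)/def2-SVP; once the median is added the distance is 0.1 kcal/mol (the sum: 68.4 kcal/mol): within the allowance. The 82 steps counted include this step.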